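`O=[c:4]1[o:8][n:6][c:7]([CH2:1]CCc2ccccc2)[o:2]1`

What sits at the reacting atoms? Ring carbon C7 stands between N6 and O2, and it bears C1, the methylene end of a chain of three carbons that ends in a phenyl group. N6 is bonded to O8, and O8 and O2 both lead to the carbonyl carbon C4. The dioxazolone is a five-membered ring. The step as drawn is `O=[c:4]1[o:8][n:6][c:7]([CH2:1]CCc2ccccc2)[o:2]1>>O=[C:4]=[O:8].c1ccc(CC[CH2:1][N:6]=[C:7]=[O:2])cc1`.

As drawn, from left to right, this step is a loss of carbon dioxide from a dioxazolone to an isocyanate (the Lossen type).

Which bonds change? C1-N6 forms, while C1-C7, N6-O8 and C4-O2 break. C7-O2 rises to a double bond, and O8-C4 rises to a double bond. Carbon dioxide leaves with C4 and O8, and C7 ends as the central carbon of the isocyanate, bound to N6 and O2.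

What would one expect from these structures alone? The forecaster reasoned that a primary alkyl group would migrate less readily than an aryl or tertiary group. It reasoned that C1 would have to bridge C7 and N6 in the transition state, and it judged that this bridging would cost energy. The forecaster argued that the weak nitrogen-oxygen bond should give way and that the cumulated double bonds of carbon dioxide should form. The lost cyclic conjugation of the ring should count against the products, but the forecaster expected them to lie below the reactant all the same.

How high is the saddle point? Unless something else is named, an energy here is an electronic energy at ωB97M-V/def2-TZVP on geometries from B3LYP-D3(BJ)/def2-SVP in the gas phase, and a barrier is counted from the reactant at its lowest located minimum. On that count the step has a barrier in electronic energy above the reactant at its lowest located minimum at ωB97M-V/def2-TZVP//B3LYP-D3(BJ)/def2-SVP in the gas phase that comes to 42.8 kcal/mol. The blind forecast of 32.0 kcal/mol for the barrier in electronic energy above the reactant at its lowest located minimum at ωB97M-V/def2-TZVP//B3LYP-D3(BJ)/def2-SVP in the gas phase was 10.8 kcal/mol too low.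

What happens to this barrier in other kinds of energy? Zero-point energy is the energy of vibration that a molecule retains even in its lowest vibrational state. With that term comes a barrier in electronic energy with zero-point energy above the reactant at its lowest located minimum at ωB97M-V/def2-TZVP//B3LYP-D3(BJ)/def2-SVP in the gas phase that comes to 39.6 kcal/mol. Enthalpy brings a barrier in enthalpy above the reactant at its lowest located minimum at ωB97M-V/def2-TZVP//B3LYP-D3(BJ)/def2-SVP in the gas phase that comes to 40.2 kcal/mol. The next kind of energy gives a barrier in free energy (harmonic, 1 atm) above the reactant at its lowest located minimum at ωB97M-V/def2-TZVP//B3LYP-D3(BJ)/def2-SVP in the gas phase that comes to 38.8 kcal/mol. A change of standard state gives a barrier in free energy (harmonic, 1 M) above the reactant at its lowest located minimum at ωB97M-V/def2-TZVP//B3LYP-D3(BJ)/def2-SVP in the gas phase that comes to 38.8 kcal/mol. The separate treatment of low modes gives a barrier in free energy (low modes after Grimme, 1 atm) above the reactant at its lowest located minimum at ωB97M-V/def2-TZVP//B3LYP-D3(BJ)/def2-SVP in the gas phase that comes to 38.9 kcal/mol. The same treatment at the other standard state gives a barrier in free energy (low modes after Grimme, 1 M) above the reactant at its lowest located minimum at ωB97M-V/def2-TZVP//B3LYP-D3(BJ)/def2-SVP in the gas phase that comes to 38.9 kcal/mol.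

From where does the count start? The minimum at the reactant end of the path is a starting point of its own, and the calculation finds a barrier in electronic energy above the minimum at the reactant end of the path at ωB97M-V/def2-TZVP//B3LYP-D3(BJ)/def2-SVP in the gas phase that comes to 42.8 kcal/mol.

Where does the step lead? The path closes with a reaction energy in electronic energy between the minima at the two ends of the path at ωB97M-V/def2-TZVP//B3LYP-D3(BJ)/def2-SVP in the gas phase that comes to -37.0 kcal/mol. The geometry calculation itself returns a reaction energy in electronic energy between the minima at the two ends of the path at B3LYP-D3(BJ)/def2-SVP in the gas phase that comes to -42.3 kcal/mol. Last stands a reaction energy in electronic energy between the separate, relaxed molecules of the two sides at ωB97M-V/def2-TZVP//B3LYP-D3(BJ)/def2-SVP in the gas phase that comes to -35.2 kcal/mol. The blind forecast of -55.0 kcal/mol for the reaction energy in electronic energy between the separate, relaxed molecules of the two sides at ωB97M-V/def2-TZVP//B3LYP-D3(BJ)/def2-SVP in the gas phase was 19.8 kcal/mol too low.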